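The bonds at stake in `O=[C:8]=[CH2:9].C[C:4]#[C:5]c1ccco1>>C[C:4]1=[C:5](c2ccco2)[C:8](=O)[CH2:9]1` are C9-C4 and C8-C5, which have to be made, and C9-C8 and C5-C4, which stay in place at a reduced bond order. The step drawn here, read from left to right, is a [2+2] cycloaddition of a ketene with an alkyne to a cyclobutenone. The ketene `[CH2:9]=[C:8]=O` is a chain of three heavy atoms. Its central carbon, C8, carries a double bond to oxygen and a double bond to C9, and it bears no hydrogen. C9 is the terminal methylene end, with two hydrogens and no other substituent. The alkyne `C[C:4]#[C:5]c1ccco1` is internal, with a triple bond between C4 and C5. C4 bears a methyl group. C5 bears a furan ring, attached through the ring carbon next to the ring oxygen. That furan ring has five atoms, four carbons and one oxygen, and none of its bonds stands among those that change. Each molecule brings two adjacent reacting atoms: C8 and C9 from the ketene, C4 and C5 from the alkyne. The pairing as drawn joins the carbonyl carbon C8 to the furan-bearing C5, and the methylene carbon C9 to the methyl-bearing C4. C9-C8 drops to a single bond. C5-C4, a triple bond in the alkyne, is a double bond in the product. The new ring in `C[C:4]1=[C:5](c2ccco2)[C:8](=O)[CH2:9]1` has four members, C4, C5, C8 and C9: C8 carries the ketone oxygen, C9 is a ring methylene with its two hydrogens, C4 holds the methyl group, and C5 holds the furan ring. Counted from the separated molecules: electronic energies, gas phase, geometries from B3LYP-D3(BJ)/def2-SVP throughout. This step's barrier reads 21.9 kcal/mol at B3LYP-D3(BJ)/def2-SVP and 28.4 kcal/mol at ωB97M-V/def2-TZVP, a move by +6.5 kcal/mol. In its class, 51 steps computed alike, the same change comes to +6.7 kcal/mol in the median and to between +5.7 kcal/mol and +7.8 kcal/mol in eight of ten: this step lies inside that span. A next step of this class computed alike: its barrier at B3LYP-D3(BJ)/def2-SVP plus the class's median, give or take 1.1 kcal/mol, is what to expect at ωB97M-V/def2-TZVP: it held in eight of ten or more of these steps. For this step too the sum came within the allowance: 28.6 kcal/mol, 0.2 kcal/mol from its barrier at ωB97M-V/def2-TZVP; taken as it is, the barrier at B3LYP-D3(BJ)/def2-SVP misses that at ωB97M-V/def2-TZVP by 6.5 kcal/mol; this step is one of the 51 steps counted.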